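`Brc1ccc([CH2:7][OH:6])cc1.C[CH:2]=[O:9]>>Brc1ccc([CH:7]=[O:6])cc1.C[CH2:2][OH:9]`

`c1coc([CH2:7][OH:6])n1.C[CH:2]=[O:9]>>c1coc([CH:7]=[O:6])n1.C[CH2:2][OH:9]`

Read from left to right, both reactions drawn here are of one class: each is an uncatalysed transfer of two hydrogens from an alcohol to a carbonyl group.

The 4-bromophenyl member and the oxazol-2-yl member share their carbonyl partner, acetaldehyde, `C[CH:2]=[O:9]`, in which C2 carries a methyl group and a hydrogen and is double-bonded to O9. They also share the reacting part of the alcohol: C7 is a methylene carbon that bears H7 and the hydroxyl oxygen O6, and O6 bears H6. The bond changes are the same in both reactions. H7-C7 breaks and H7-C2 forms. O6-H6 breaks and H6-O9 forms. C7-O6 rises to a double bond, and C2-O9 drops to a single bond. The one group that differs stands directly on C7, an atom whose bond to H7 breaks. The alcohol of the 4-bromophenyl member is `OCc1ccc(Br)cc1`, and that of the oxazol-2-yl member is `OCc1ncco1`. The 4-bromophenyl group is a six-membered carbon ring with bromine opposite the point of attachment. The oxazol-2-yl group is a five-membered ring of three carbons, one oxygen and one nitrogen, attached through the carbon between oxygen and nitrogen. The products are the aldehydes `O=Cc1ccc(Br)cc1` and `O=Cc1ncco1`, each formed with ethanol, `CCO`.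

A barrier means, for both members, the height above the separated molecules; each structure is optimised at B3LYP-D3(BJ)/def2-SVP, and the harmonic frequencies are computed on it at the same level; at 1.0 kcal/mol or less a gap counts as too close to call; the barriers are given at B3LYP-D3(BJ)/def2-SVP, in the gas phase, all of them; the free energies are for 298.15 K, each molecule taken as an ideal gas at 1 atm; at the saddle point the two molecules move as one: of two molecules' translation and rotation only one molecule's is left, and the free energy counts that loss where the electronic energy does not.

In electronic energy the calculation gives 17.4 kcal/mol for the 4-bromophenyl member and 22.4 kcal/mol for the oxazol-2-yl member; the 4-bromophenyl member's is the lower by 5.0 kcal/mol.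

In free energy, the 4-bromophenyl member has a barrier of 27.0 kcal/mol and the oxazol-2-yl member one of 32.6 kcal/mol: the 4-bromophenyl member has the lower barrier, by 5.6 kcal/mol.

The change from electronic energy to free energy moves the 4-bromophenyl member's barrier by +9.6 kcal/mol and the oxazol-2-yl member's by +10.2 kcal/mol; the oxazol-2-yl member's barrier less the 4-bromophenyl member's makes a gap of +5.0 kcal/mol before the change and of +5.6 kcal/mol after, a move of 0.6 kcal/mol.

For the 251 pairs counted in this class, which 227 reactions make up, a barrier's move has a median size of 9.8 kcal/mol, a gap's move one of 0.5 kcal/mol, and eight of ten gaps move by no more than 0.9 kcal/mol; the order that is called in electronic energy, in 135 pairs, stands in free energy in 109, is turned round in none and is too close to call in 26; the count takes in this pair too.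

With a further pair of the class in view, the estimate of the gap in free energy is the gap in electronic energy, to within 0.9 kcal/mol in eight cases of ten; the barriers themselves move at least twice as far: 9.8 kcal/mol in the median against 0.5 kcal/mol; what is counted is what the change of the kind of energy does to a pair's gap, not the error of the harmonic treatment.

Here the gap moves by 0.6 kcal/mol, which is within the allowance of 0.9 kcal/mol; the pair's order holds: the 4-bromophenyl member has the lower barrier in electronic energy and in free energy.

How often such an estimate holds was counted on some computed cases of the class; for further cases it may hold less often.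

With the geometries unchanged, a better level, ωB97M-V/def2-TZVP, gives electronic barriers of 26.7 kcal/mol for the 4-bromophenyl member and 32.0 kcal/mol for the oxazol-2-yl member.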